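`c1cncc([C@@H:4]([CH:3]=[CH2:5])[S:2][C:7]#[N:9])c1`

Student: Which bonds change in this pyridine thiocyanate, and what barrier does the step have?

Tutor: Begin with the groups at the reacting atoms: C4 carries a pyridine ring, one hydrogen, a vinyl group made of C3 and C5, and the sulfur S2, and the reaction as drawn is `c1cncc([C@@H:4]([CH:3]=[CH2:5])[S:2][C:7]#[N:9])c1>>c1cncc(/[CH:4]=[CH:3]/[CH2:5][N:9]=[C:7]=[S:2])c1`.

As drawn, from left to right, this step is a [3,3]-sigmatropic rearrangement of an allylic cyanate or thiocyanate to an isocyanate or isothiocyanate.

The left side is a thiocyanate: S2 is bonded to C4 and to C7, and C7 holds N9 in a cyano group. C5 is the methylene end of the vinyl group, and C4 is a drawn stereocentre. The right side is an isothiocyanate, with N9 on C5 and with C7 between N9 and S2. C4 has no stereocentre there. N9-C5 forms and S2-C4 breaks. C7-S2 rises to a double bond. C4-C3 rises to a double bond, drawn trans. N9-C7 drops to a double bond, and C3-C5 drops to a single bond.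

The level is B3LYP-D3(BJ)/def2-SVP throughout, and the kind of energy is electronic; barriers are heights above the reactant at its lowest located minimum; nothing was optimised in a solvent model: the gas-phase geometries are kept, and the energy in such a model is computed on them as they are.

This step's barrier stands at 11.1 kcal/mol in a conductor-like polarizable continuum model of acetonitrile and at 9.7 kcal/mol in the SMD (solvation model based on density) continuum model of acetonitrile; the shift with the change of model is -1.4 kcal/mol.

With 384 steps of this class counted, the same change of model shifts the barrier by -0.7 kcal/mol in the median, and by -1.3 kcal/mol to -0.3 kcal/mol in eight of ten; this step belongs to those counted and lies below that span.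

Where a further step of this class comes in, to get the barrier in the SMD model of acetonitrile, take 0.7 kcal/mol off the one in the conductor-like model of acetonitrile, the margin being 0.6 kcal/mol, the farthest that the span runs from its median; no error of a continuum model is in that margin, only the spread of the shift; the margin of this class is larger than half of its median shift (0.6 kcal/mol against 0.7 kcal/mol): in eight of ten counted steps the barrier shifts the same way, by -1.3 kcal/mol at one end and -0.3 kcal/mol at the other.

This step's barrier by the rule is 11.1 kcal/mol less 0.7 kcal/mol, which is 10.4 kcal/mol, beside 9.7 kcal/mol computed in the SMD model of acetonitrile; the gap, 0.7 kcal/mol, lies outside the margin; without the 0.7 kcal/mol of the rule the gap is 1.4 kcal/mol. On the same geometries the more reliable ωB97M-V/def2-TZVP puts this step's gas-phase barrier 10.1 kcal/mol higher than B3LYP-D3(BJ)/def2-SVP does.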